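`N#CC/[CH:1]=[S+:4]/[O-:8].CC(C)(C)[C:3]#[CH:6]>>CC(C)(C)[C:3]1=[CH:6][C@H:1](CC#N)[S:4][O:8]1`

`C/[CH:1]=[S+:4]/[O-:8].CC(C)(C)[C:3]#[CH:6]>>CC(C)(C)[C:3]1=[CH:6][C@H:1](C)[S:4][O:8]1`

One class holds both reactions shown: taken from left to right as drawn, either one is a 1,3-dipolar cycloaddition of a sulfine (a thiocarbonyl oxide) to an alkyne.

The cyanomethyl member and the methyl member have the same alkyne on the left-hand side, with a tert-butyl group on C3 and a hydrogen on C6. Their sulfines share one core: C1 is doubly bonded to S4, and S4, with a formal positive charge, is singly bonded to O8, with a formal negative charge. The right-hand side of each reaction is one neutral molecule, a ring of five atoms that runs from C1 through S4, O8, C3 and C6 back to C1. The changes in bonding are the same for both members. The right-hand side has two bonds that the left-hand side lacks: C1-C6 forms and O8-C3 forms. C1-S4 drops to a single bond. C6-C3 drops from a triple bond to a double bond. The formal charges on S4 and O8 are gone. The one changed group sits on C1, an atom whose bonds change, on both sides of each reaction. In the cyanomethyl member, a methylene carbon bonded to C1 carries the cyano group; in the methyl member, C1 bears a methyl group.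

Either member's reaction energy is a difference between the separate, relaxed molecules of the two sides: right-hand side less left-hand side; the structures of reactants and products were optimised once, at B3LYP-D3(BJ)/def2-SVP, and both levels use them; a difference of 1.0 kcal/mol or less is too close to call; above that, the lower reaction energy is the more negative or less positive one; only the level changes; the reaction energies stay electronic and in the gas phase.

At B3LYP-D3(BJ)/def2-SVP the reaction energy of the cyanomethyl member is -71.4 kcal/mol and that of the methyl member -66.6 kcal/mol: the cyanomethyl member is lower in reaction energy by 4.8 kcal/mol.

Taken at ωB97M-V/def2-TZVP, the reaction energy is -58.5 kcal/mol in the cyanomethyl member's case and -53.9 kcal/mol in the methyl member's; the cyanomethyl member's reaction energy is the lower of the two, by 4.6 kcal/mol.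

On paper, the methyl member's reaction forwards and the cyanomethyl member's backwards add up to an exchange, whose energy is the methyl member's reaction energy less the cyanomethyl member's.

Putting ωB97M-V/def2-TZVP in place of B3LYP-D3(BJ)/def2-SVP shifts the cyanomethyl member's reaction energy by +12.9 kcal/mol and the methyl member's by +12.7 kcal/mol: the difference goes from +4.8 kcal/mol to +4.6 kcal/mol, a change of 0.2 kcal/mol.

For this class the count runs over 566 pairs, which draw on 461 reactions: the median sizes are 11.6 kcal/mol for the shift of a reaction energy and 0.6 kcal/mol for the change of a difference; in eight pairs out of ten the change stays at 1.8 kcal/mol or less; of 435 pairs with a lower member at B3LYP-D3(BJ)/def2-SVP, that member is still the lower at ωB97M-V/def2-TZVP in 374, the other one in none, and the call is too close in 61; this pair was itself counted.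

For a pair of the class that was not counted, the difference at B3LYP-D3(BJ)/def2-SVP is kept as the estimate at ωB97M-V/def2-TZVP, with 1.8 kcal/mol either way covering eight cases out of ten; in 374 of the 435 ranked pairs the lower member stays the same; one reaction energy alone shifts by 11.6 kcal/mol in the median, at least double the 0.6 kcal/mol of a difference; the counts compare one setting with the other and give no verdict on either level.

In this pair the difference changes by 0.2 kcal/mol, within the rule's 1.8 kcal/mol; and the cyanomethyl member keeps the lower reaction energy from B3LYP-D3(BJ)/def2-SVP to ωB97M-V/def2-TZVP.

How often such an estimate holds was counted on some computed cases of the class; for further cases it may hold less often.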